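`O=[S:8]1(=O)[CH2:3][CH:6]=[C:1](c2ncco2)[C@H:4]1c1ccccc1`

Which of the bonds C3-S8, C4-S8, C3-C6, C6-C1 and C1-C4 have to be made or broken in `O=[S:8]1(=O)[CH2:3][CH:6]=[C:1](c2ncco2)[C@H:4]1c1ccccc1>>O=[S:8]=O.c1ccc(/[CH:4]=[C:1](\c2ncco2)[CH:6]=[CH2:3])cc1`?

The step drawn here, read from left to right, is a cheletropic loss of sulfur dioxide from a 3-sulfolene to a diene.

What is the molecule on the left? It is a five-membered ring of one sulfur and four carbons, closed in the order S8, C3, C6, C1, C4 and back to S8. S8 carries two doubly bonded oxygens. C3 is a methylene group, C6 bears one hydrogen and is double-bonded to C1, and C4 bears one hydrogen.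

What stands on the ring carbons beyond hydrogen? C1 carries an oxazole ring, joined through the carbon that lies between its nitrogen and its oxygen. C4 carries a phenyl ring and is a stereocentre as drawn.

What stands on the right? There are two molecules. One is sulfur dioxide, made up of S8 and its two oxygens. The other is an open chain of four carbons, C3, C6, C1 and C4, with the methylene group at the C3 end, the phenyl ring at the C4 end and the oxazole ring on C1.

Which bonds are gone? C3-S8 breaks, and C4-S8 breaks. S8 leaves both of its carbon partners, and the ring opens.

Which bonds are new? No two atoms that stand apart on the left are joined on the right. C3-C6 rises to a double bond. C1-C4 rises to a double bond. C6-C1 drops to a single bond.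

What does the drawing fix at C1-C4? The phenyl ring and the oxazole ring stand on the same side of this double bond.

By reaction energy is meant the difference between the separate, relaxed molecules of the two sides; all energies are electronic energies in the gas phase; only the level of the energy changes: the geometries are those of B3LYP-D3(BJ)/def2-SVP.

The reaction energy of this step is 17.0 kcal/mol at M06-2X/def2-TZVP, 18.5 kcal/mol at ωB97M-V/def2-TZVP; the shift is +1.5 kcal/mol.

Among the 493 steps counted for this class, shifts run from +0.4 kcal/mol to +1.5 kcal/mol in eight cases of ten, with a median of +0.8 kcal/mol; this step, one of those counted, lies at the upper end of that span.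

Given a further step of the class, add 0.8 kcal/mol to its reaction energy at M06-2X/def2-TZVP to estimate the one at ωB97M-V/def2-TZVP, with a margin of 0.7 kcal/mol, as far as that span reaches from the median; the margin tells how well the one level can stand in for the other in this class, not how accurate either is.

Worked on this step, 17.0 kcal/mol plus 0.8 kcal/mol makes 17.8 kcal/mol, against 18.5 kcal/mol at ωB97M-V/def2-TZVP, a gap of 0.7 kcal/mol, inside the margin.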